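How does this three-membered ring come apart, and how high is the barrier to that step?

Let us begin with the groups on the drawn structures: `[H]/[N:8]=[CH:2]/[CH:6]1O[CH:3]1[CH:5](C)C` is a ring of C3, C6 and one oxygen, with an imine group on C6 and an isopropyl group on C3, and it goes to `C[C:5](C)=[CH:3]O/[CH:6]=[CH:2]\[NH2:8]`. The steps of one class all share one pattern of changing bonds between the same elements; in this step a hydrogen-nitrogen bond forms, a carbon-carbon bond breaks, a carbon-hydrogen bond breaks, two carbon-carbon single bonds become double bonds and a carbon-nitrogen double bond becomes a single bond; the members are steps that start from one molecule, taken from a public data set and computed anew. In the steps of one class the same bonds change and the same ones share an atom; the members have at most 9 non-hydrogen atoms.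

Now take the reactant slowly, atom by atom. C6 carries one hydrogen, the ring oxygen, C3 and the imine carbon C2. C2 is doubly bonded to N8, and N8 carries one hydrogen. C3 carries one hydrogen, the ring oxygen, C6 and C5. C5 is the central carbon of the isopropyl group, and two methyl groups and the hydrogen H5 stand on it.

Now the changes. C5-H5 breaks and N8-H5 forms, which hands H5 from carbon to nitrogen. C3-C6 breaks, and this is the ring bond between the two carbons. C5-C3 rises to a double bond. C6-C2 rises to a double bond. N8-C2 drops to a single bond. At the saddle point, N8, C2, C6, C3, C5 and H5 form a ring of six atoms. The product is an open chain: the oxygen is the only link between C3 and C6, each of these carbons has a new double bond, and N8 bears two hydrogens as an amino group on C2.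

Measured from the minimum at the reactant end of the path, the two barriers share one level, B3LYP-D3(BJ)/def2-SVP in the gas phase, which also gave geometries and harmonic frequencies; in this class one molecule passes through the saddle point. The zero-point energy is the vibrational energy left at absolute zero; the saddle point's share less the starting point's is added to the electronic barrier. For this step the calculation gives 34.3 kcal/mol in electronic energy and 30.3 kcal/mol with zero-point energy: its correction is -4.0 kcal/mol. Over 33 counted steps of the class: a median correction of -4.7 kcal/mol, -5.4 kcal/mol to -3.7 kcal/mol for four in five; this step's correction lies inside that range. Taking 4.7 kcal/mol off the electronic barrier of each of these steps gave the one with zero-point energy to within 1.0 kcal/mol in at least four cases in five: the margin to keep. Here: 29.6 kcal/mol with the median correction, 30.3 kcal/mol by the calculation: 0.7 kcal/mol apart, inside the margin.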